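Let us put the reaction on the board and look at it for a while before we ask for any number. Here is one member as drawn: `C=CC[N:7]=[N+:4]=[N-:5].C1COC([C:6]#[CH:1])O1>>C=CC[n:7]1[n:4][n:5][cH:1][c:6]1C1OCCO1`. On the left stands the azide `C=CC[N:7]=[N+:4]=[N-:5]`, three nitrogens in a row. N7 carries the group, N4 in the middle carries the formal positive charge, and N5 at the end carries the formal negative charge. Beside it we have the alkyne `[CH:1]#[C:6]C1OCCO1`. C1 is the terminal carbon of the triple bond and holds a hydrogen. C6 is the inner carbon, and it holds a dioxolane, a ring of five atoms, joined through the carbon that stands between the two ring oxygens.

Now the bonds. Two bonds form, N7-C6 and N5-C1, and the product `C=CC[n:7]1[n:4][n:5][cH:1][c:6]1C1OCCO1` has a new ring of five atoms: N7, N4, N5, C1 and C6. In that product the group on N7 and the dioxolane on C6 stand on neighbouring ring atoms, so whatever we hang on N7 sits right beside the new N7-C6 bond.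

That group is the one thing that varies. The allyl group we have already drawn: a methylene on N7, with a carbon-carbon double bond beyond it. The vinyl group in `C=C[N:7]=[N+:4]=[N-:5]` places the double bond straight on N7. The methoxymethyl group in `COC[N:7]=[N+:4]=[N-:5]` also puts a methylene on N7, and that methylene bears an oxygen, which in turn carries a methyl. The isopropyl group in `CC(C)[N:7]=[N+:4]=[N-:5]` puts on N7 a carbon that bears two methyl groups and a hydrogen.

We can sort these in two ways. By the atom attached to N7 we get three sets: a methylene for allyl and methoxymethyl, a carbon of a double bond for vinyl, a branched carbon for isopropyl. By the double bond we get two sets: vinyl and allyl have one, at different distances from N7, and methoxymethyl and isopropyl have none.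

What should these differences do to the barrier? Let us retell what a forecaster expected from the structures alone. The forecaster reasoned that conjugation of the vinyl group with the azide would improve both orbital interactions with the alkyne. It judged that this gain would outweigh the conjugation lost on bending the azide. The forecaster concluded that the vinyl member would have the lowest barrier. The methoxymethyl group should pull electron density through its oxygen, and that pull should lower the empty orbital of the azide. The forecaster expected that member to come second. The allyl group was thought to act as a plain primary alkyl group, and the forecaster expected that it would offer neither electronic help nor much hindrance, so it would come third. The two methyl groups of the isopropyl group should get in the way of N7 as it approaches C6, and its mild electron donation should do nothing for the dipole. The forecaster expected that the isopropyl member would have the highest barrier.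

Now we need energies, and with them a convention: unless something else is named, barriers are counted from the complex of the two partners and given in electronic energy, in the gas phase, at ωB97M-V/def2-TZVP//B3LYP-D3(BJ)/def2-SVP. The blind forecast that the barriers would rise in the order the vinyl member, the methoxymethyl member, the allyl member and the isopropyl member does not hold: in rising order of the barrier in electronic energy above the complex of the two partners at ωB97M-V/def2-TZVP//B3LYP-D3(BJ)/def2-SVP in the gas phase: the allyl member, 20.2 kcal/mol; the isopropyl member, 21.3 kcal/mol, and the methoxymethyl member, 21.7 kcal/mol, and the vinyl member, 21.8 kcal/mol, about the same. All four barriers lie within a range of 1.6 kcal/mol between the lowest and the highest value of the barrier in electronic energy above the complex of the two partners at ωB97M-V/def2-TZVP//B3LYP-D3(BJ)/def2-SVP in the gas phase in the series.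

Which other quantity moves from member to member? We ask about one at a time, and we begin at the end of the path, with the new ring closed. In rising order of the reaction energy in electronic energy between the minima at the two ends of the path at ωB97M-V/def2-TZVP//B3LYP-D3(BJ)/def2-SVP in the gas phase: the allyl member, -74.4 kcal/mol; the isopropyl member, -72.5 kcal/mol; the methoxymethyl member, -70.4 kcal/mol, and the vinyl member, -70.4 kcal/mol, about the same.

Next we walk to the transition state and put a ruler on the two forming bonds, N7-C6 and N5-C1. We start with the double bond attached straight to N7: N5-C1 at the transition state of the vinyl member, 2.15 Å, is shorter than N7-C6, 2.21 Å. For the two groups that put a methylene on N7, the saddle point shows lengths of 2.20 Å for N7-C6 and 2.17 Å for N5-C1 at the transition state of the allyl member, and N7-C6 at the transition state of the methoxymethyl member, 2.20 Å, and N5-C1, 2.18 Å, are about the same. With the branched carbon on N7, N7-C6 at the transition state of the isopropyl member, 2.19 Å, and N5-C1, 2.16 Å, are about the same.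

A ruler is one measure, and the bond order is another; here bond orders are Wiberg bond orders in the IAO basis, at B3LYP-D3(BJ)/def2-SVP. On that measure, the transition state is early in all four members. We can now ask how each new bond stands on its way to the product, group by group. Back on the group we drew at the start, N7-C6 has covered 21% of the way to its product bond order at the transition state of the allyl member, and N5-C1 has covered 22% of the way to its product bond order. Moving the double bond onto N7, we find that N7-C6 has covered 20% of the way to its product bond order at the transition state of the vinyl member, and N5-C1 has covered 23% of the way to its product bond order. With the oxygen in the group, N7-C6 has covered 21% of the way to its product bond order at the transition state of the methoxymethyl member, and N5-C1 has covered 22% of the way to its product bond order. The branched group gives the last pair on the board: N7-C6 has covered 21% of the way to its product bond order at the transition state of the isopropyl member, and N5-C1 has covered 23% of the way to its product bond order.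

Let us set the two new bonds of each member against each other, taking the two groups with a double bond as one pair. At the transition state of the vinyl member, N5-C1 and N7-C6 are about equally far along, and at the transition state of the allyl member, N5-C1 and N7-C6 are about equally far along. The two groups without a double bond make the other pair: N5-C1 and N7-C6 are about equally far along at the transition state of the methoxymethyl member, and N5-C1 and N7-C6 are about equally far along at the transition state of the isopropyl member.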